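`C[C:9](/[CH:7]=[N:6]/c1ccc(-c2ccco2)cc1)=[N+:1]=[N-:5]`

We begin at the board with the groups on the reacting atoms. C9 carries a methyl group and the diazo unit, with N1 bound to C9 and N5 at the far end. C7 carries one hydrogen and is double-bonded to N6, and N6 carries a phenyl ring with a furyl group in the para position. We write the whole step out as drawn: `C[C:9](/[CH:7]=[N:6]/c1ccc(-c2ccco2)cc1)=[N+:1]=[N-:5]>>C[c:9]1[cH:7][n:6](-c2ccc(-c3ccco3)cc2)[n:5][n:1]1`. The step drawn here, read from left to right, is a ring closure of an alpha-diazoimine to a 1,2,3-triazole. The drawing shows one new bond, N6-N5. The drawn product holds a five-membered ring. In that ring, as we draw it, C7-C9 gains double-bond character, and N6-C7 and C9-N1 drop to single bonds.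

How high should the climb be? The forecaster reasoned that the lone pair on N6 would reach N5 without any inversion at nitrogen. The forecaster judged that the geometric cost of reaching the transition state would be small. It expected delocalization of that lone pair into the aryl ring to raise the barrier slightly. And how far down should the step go? The forecaster reasoned that a high-energy diazo group and an imine would be traded for an aromatic triazole with one additional bond, and it expected an exothermic step.

Now we need energies on the board. Energies are given in electronic energy at ωB97M-V/def2-TZVP//B3LYP-D3(BJ)/def2-SVP in the gas phase, unless something else is named, and a barrier is counted from the minimum at the reactant end of the path. The saddle point stands at a barrier of 8.9 kcal/mol in electronic energy above the minimum at the reactant end of the path at ωB97M-V/def2-TZVP//B3LYP-D3(BJ)/def2-SVP in the gas phase. For this climb, the blind forecast of 10.0 kcal/mol for the barrier in electronic energy above the minimum at the reactant end of the path at ωB97M-V/def2-TZVP//B3LYP-D3(BJ)/def2-SVP in the gas phase was 1.1 kcal/mol too high, which counts as a hit.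

We now walk along the kinds of energy, one at a time. Zero-point energy enters, and we write down a barrier of 8.7 kcal/mol in electronic energy with zero-point energy above the minimum at the reactant end of the path at ωB97M-V/def2-TZVP//B3LYP-D3(BJ)/def2-SVP in the gas phase. The enthalpy of activation is the heat content of the saddle point minus that of the reactant, with zero-point and thermal motion counted in. The calculation has a barrier of 8.1 kcal/mol in enthalpy above the minimum at the reactant end of the path at ωB97M-V/def2-TZVP//B3LYP-D3(BJ)/def2-SVP in the gas phase. Our next entry is a barrier of 9.9 kcal/mol in free energy (harmonic, 1 atm) above the minimum at the reactant end of the path at ωB97M-V/def2-TZVP//B3LYP-D3(BJ)/def2-SVP in the gas phase. Treating the low modes after Grimme, we come to a barrier of 9.5 kcal/mol in free energy (low modes after Grimme, 1 atm) above the minimum at the reactant end of the path at ωB97M-V/def2-TZVP//B3LYP-D3(BJ)/def2-SVP in the gas phase. The standard state is the last thing on our list, and there we write a barrier of 9.9 kcal/mol in free energy (harmonic, 1 M) above the minimum at the reactant end of the path at ωB97M-V/def2-TZVP//B3LYP-D3(BJ)/def2-SVP in the gas phase and a barrier of 9.5 kcal/mol in free energy (low modes after Grimme, 1 M) above the minimum at the reactant end of the path at ωB97M-V/def2-TZVP//B3LYP-D3(BJ)/def2-SVP in the gas phase.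

Where does the step lead? The step has a -20.9 kcal/mol reaction energy in electronic energy between the minima at the two ends of the path at B3LYP-D3(BJ)/def2-SVP in the gas phase. It also has a -26.1 kcal/mol reaction energy in electronic energy between the minima at the two ends of the path at ωB97M-V/def2-TZVP//B3LYP-D3(BJ)/def2-SVP in the gas phase. The blind forecast of -26.0 kcal/mol for the reaction energy in electronic energy between the minima at the two ends of the path at ωB97M-V/def2-TZVP//B3LYP-D3(BJ)/def2-SVP in the gas phase was 0.1 kcal/mol too high, which counts as a hit.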